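Notes on the step `C[C:4]1([OH:9])C[CH2:2]1.[H]/[N:8]=[N:7]/N>>C[C:4](C[CH2:2][N:7](N)[NH2:8])=[O:9]`. Start with what sits where. In `C[C:4]1([OH:9])C[CH2:2]1` the carbon C4 carries a methyl group and the hydroxyl group O9-H9, and it is one corner of a three-membered ring; C2 is a ring methylene bonded to C4. In `[H]/[N:8]=[N:7]/N` the nitrogen N8 bears one hydrogen and is double-bonded to N7, and N7 carries an amino group. The product `C[C:4](C[CH2:2][N:7](N)[NH2:8])=[O:9]` is one open-chain molecule. Setting the two sides next to each other gives the bookkeeping. N8-H9 forms and C2-N7 forms. O9-H9 breaks and C2-C4 breaks. C4-O9 rises to a double bond, and N7-N8 drops to a single bond. The reacting atoms form a ring of six atoms at the transition state.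

What would one guess from the drawings alone? The forecaster reasoned that a carbon-carbon single bond has to be given up and that C2 would be approached at an awkward angle for a saturated carbon. It thought the amino group on N7 should feed electrons into the nitrogen-nitrogen double bond and make N7 a poor partner for carbon. The forecaster argued that contact between the hydroxyl group and N8 would take something off the barrier again. For the geometry, the forecaster pictured the ring bond C2-C4 as markedly stretched, with C2 swung out toward N7 and the new bond still long. It reasoned that the departing bond should loosen before a weak nitrogen partner could bind, and that push from O9 would help to cleave it. The forecaster concluded that C2-C4 would be ahead of C2-N7 at the saddle point.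

The RGD1 data set reports no path followed from this saddle point at a DFT level; it assigned the saddle point to this reaction with a trained classifier. The saddle point and the energies are the set's: electronic energies at B3LYP-D3/TZVP in the gas phase, each side as the set optimised it, each molecule on its own. Ours, at B3LYP-D3(BJ)/def2-SVP on the set's geometries, are the bond orders (Wiberg, IAO basis) and the IAO charges.

The optimised saddle point has lengths of 1.07 Å for N8-H9 and 2.56 Å for C2-N7 and 1.58 Å for O9-H9 and 1.96 Å for C2-C4 at the transition state. On the ring bond, the forecast of 2.05 Å for C2-C4 came out 0.09 Å too long, which counts as a hit. For the carbon-nitrogen contact, the forecast of 2.15 Å for C2-N7 came out 0.41 Å too short. How far has each bond come? For the hydrogen transfer, O9-H9 has made 82% of its change in bond order, and N8-H9 has made 80% of its change in bond order. The forecast that C2-C4 would be further along than C2-N7 at the transition state holds: C2-C4 is further along than C2-N7 at the transition state; by the shares of their change, 52% for C2-C4 and 27% for C2-N7. Averaged over the set, the four forming and breaking bonds have made 60% of their change in bond order on average, and the saddle point is late. The two bonds that only change order show up as C4-O9 with a bond order of 1.41 at the transition state and N7-N8 with a bond order of 1.32.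

Now the energies. The calculation gives a 27.2 kcal/mol barrier above the separate reactants. The blind forecast of 38.0 kcal/mol for the barrier came out 10.8 kcal/mol too high. Comparing the two sides yields a reaction energy that comes to -30.5 kcal/mol. For the way back there is a reverse barrier above the product that comes to 57.8 kcal/mol.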